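`C/[CH:2]=[CH:9]/[CH:6]=[CH:8]/Cl.C[CH:3]=[O:1]>>C[C@@H:2]1[CH:9]=[CH:6][C@H:8](Cl)[O:1][C@@H:3]1C`

`CO/[CH:8]=[CH:6]/[CH:9]=[CH:2]/C.C[CH:3]=[O:1]>>CO[C@@H:8]1[CH:6]=[CH:9][C@H:2](C)[C@H:3](C)[O:1]1`

The two reactions drawn here belong to one class: read from left to right, each is a hetero-Diels-Alder reaction of a diene with a heterodienophile.

In the chloro member and the methoxy member alike, the carbonyl partner is acetaldehyde, with its carbonyl made of C3 and O1 and a methyl group on C3. The diene chain is shared too: four carbons in a row, C2, C9, C6 and C8, with double bonds at C2-C9 and C6-C8 and a methyl group on C2. The bond changes are also shared. C2-C3 forms at one end of the diene and C8-O1 forms at the other, and no bond breaks outright. C3-O1 drops to a single bond, C2-C9 and C6-C8 each drop to a single bond, and C9-C6 rises to a double bond. The one change in the drawing is the group on C8: a chlorine atom in the chloro member, a methoxy group in the methoxy member. It stands directly on a reacting atom, the carbon that takes on the new bond to O1. Each product is a six-membered ring of five carbons and one oxygen, running O1, C3, C2, C9, C6, C8, with its ring double bond at C9-C6 and methyl groups on C2 and C3. In the chloro member's product C8 holds O1 and chlorine; in the methoxy member's it holds O1 and the methoxy oxygen.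

No lower barrier is named where the two lie within 1.0 kcal/mol; the two barriers have the same kind of zero: the separated molecules; both media use one set of geometries, optimised in the gas phase; the kind of energy and the level stay the same throughout: electronic energy, at B3LYP-D3(BJ)/def2-SVP.

In the gas phase the barrier is 21.9 kcal/mol for the chloro member and 15.8 kcal/mol for the methoxy member, a gap of 6.1 kcal/mol with the methoxy member as the lower.

In a conductor-like polarizable continuum model of acetonitrile the calculation gives 23.3 kcal/mol for the chloro member and 17.7 kcal/mol for the methoxy member, a gap of 5.6 kcal/mol with the methoxy member as the lower.

From the gas phase to the conductor-like model of acetonitrile the chloro member's barrier moves by +1.4 kcal/mol and the methoxy member's by +1.9 kcal/mol; the gap, the methoxy member's barrier less the chloro member's, goes from -6.1 kcal/mol to -5.6 kcal/mol: a move of 0.5 kcal/mol.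

With 501 pairs of 513 reactions of this class counted, by size, the median move is 0.9 kcal/mol for a barrier and 0.6 kcal/mol for a gap, and eight gaps of ten move by 1.3 kcal/mol or less; the order that is called in the gas phase, in 350 pairs, stands in the conductor-like model of acetonitrile in 322, is turned round in none and is too close to call in 28; the count takes in this pair too.

Turning to a further pair of the class, what the gap is in the gas phase serves as the estimate in the conductor-like model of acetonitrile, and eight of ten stay within 1.3 kcal/mol of that; the barriers themselves move somewhat further: 0.9 kcal/mol in the median against 0.6 kcal/mol, less than twice as far; these numbers are on the change of medium alone, not on how true the continuum model is.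

The gap of this pair moves by 0.5 kcal/mol, which lies within the 1.3 kcal/mol that covers eight cases of ten; the pair's order holds: the methoxy member has the lower barrier in the gas phase and in the conductor-like model of acetonitrile.

How often such an estimate holds was counted on some computed cases of the class; for further cases it may hold less often.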